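How close can a forecaster get to this transition state and its barrier with nothing but the drawing in hand?

Let us take it slowly, starting from what the forecaster had. It could see the structures, the bonds that change, the level, the medium and what was being asked. It could see no number from the calculation: no energy, no distance, no bond order. The step it was given is this one: `N#C[C:4]1=[C:9](C2CCC2)[C@@H:5]2O[C@H:7]1[CH:2]=[CH:3]2>>N#C[C:4]#[C:9]C1CCC1.o1[cH:5][cH:3][cH:2][cH:7]1`. The step drawn here, read from left to right, is a retro-Diels-Alder loss of an alkyne from a 7-oxanorbornadiene to a furan.

Read the left side of that drawing atom by atom. An oxygen atom bridges C5 and C7. C4 carries the cyano group, C9 carries the cyclobutyl group, and these two atoms share a double bond. C2 and C3 share the other double bond. Two bonds break: C5-C9 and C7-C4. C4-C9 rises to a triple bond, C5-C3 and C2-C7 rise to double bonds, and C3-C2 drops to a single bond. The alkyne and the furan ring then part.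

Now follow the forecaster's reasoning. The forecaster reasoned that the cyano group on C4 would take up the electron density left there as C7-C4 stretched. It concluded that C7-C4 should be the longer of the two breaking bonds at the transition state. The cyclobutyl group on C9 was thought to offer no comparable help, so C5-C9 should stay the shorter. The forecaster pictured both bonds stretched beyond their reactant values, with the new pi bonds only partly formed and the ring still short of a flat furan. It concluded that the transition state should be central, between the two ends. For the barrier, the forecaster reasoned that the furan ring would be regained and the bicyclic skeleton would relax. It expected a barrier below that of the analogues with a carbon bridge.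

Keep those expectations in mind as we turn to the calculation, one item at a time, with geometry before energy.

The optimised reactant has a C5-C9 distance of 1.56 Å at the reactant end of the path and a C7-C4 distance of 1.56 Å. The path from there passes through a saddle point with a single imaginary frequency of 466i cm-1. Its geometry shows a C5-C9 distance of 1.99 Å at the transition state. The forecast of 2.15 Å for C5-C9 turned out 0.16 Å too long. The other breaking bond shows a C7-C4 distance of 2.31 Å. The forecast of 2.35 Å for C7-C4 turned out 0.04 Å too long, which counts as a hit.

Distances are one measure of progress, and bond orders are another. To gauge progress at the saddle point, note that the charges are IAO charges and the bond orders are of Wiberg's kind, in the IAO basis, at B3LYP-D3(BJ)/def2-SVP. The two breaking bonds keep a bond order of 0.47 for C5-C9 at the transition state and a bond order of 0.30 for C7-C4. C5-C9 has made 50% of its change in bond order, and C7-C4 has made 68% of its change in bond order. On average the two breaking bonds stand at 59% of their change in bond order, and the calculation reports a synchronicity of 0.85 at the transition state. Around the ring, the saddle point shows a bond order of 2.18 for C4-C9 at the transition state and a bond order of 1.55 for C3-C2. Beside them stand a bond order of 1.26 for C5-C3 and a bond order of 1.33 for C2-C7. In the vibration at the saddle point, C5-C9 makes up 65% of the stretching of the two breaking bonds in the imaginary mode, and C7-C4 makes up 35% of the stretching of the two breaking bonds in the imaginary mode. C7-C4 is further along than C5-C9 at the transition state.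

Where, then, does the saddle point stand between the two ends of the path? The blind forecast that the transition state would be central holds: the transition state is central. Along the path the bonds change in one stage.

Now for the height of the step. Energies need one convention: unless the sentence names something else, read every energy as electronic energy at ωB97M-V/def2-TZVP on geometries from B3LYP-D3(BJ)/def2-SVP in the gas phase and every barrier as measured from the reactant at its lowest located minimum. For the step as a whole, the calculation gives a reaction energy of 16.3 kcal/mol at ωB97M-V/def2-TZVP//B3LYP-D3(BJ)/def2-SVP in the gas phase, in electronic energy, between the separate, relaxed molecules of the two sides. How much does the surrounding medium change the height of the barrier? Going from the gas phase to the SMD (solvation model based on density) continuum model of acetonitrile at B3LYP-D3(BJ)/def2-SVP, in electronic energy, moves the barrier, counted from the reactant at its lowest located minimum, by 0.0 kcal/mol: the two values count as about the same. Turning to toluene, going from the gas phase to the SMD (solvation model based on density) continuum model of toluene at B3LYP-D3(BJ)/def2-SVP, in electronic energy, moves the barrier, counted from the reactant at its lowest located minimum, by 0.2 kcal/mol: the two values count as about the same. Finally, the height itself across five levels: keeping the structures of the saddle point and of the minima on both sides as B3LYP-D3(BJ)/def2-SVP gave them, the barrier in electronic energy above the reactant at its lowest located minimum in the gas phase is 31.5 kcal/mol at B3LYP-D3(BJ)/def2-SVP, 35.2 kcal/mol at M06-2X/6-311+G(d,p), 39.5 kcal/mol at ωB97X-D/def2-SVP, 38.6 kcal/mol at ωB97X-D/def2-TZVP and 39.1 kcal/mol at ωB97M-V/def2-TZVP. The blind forecast of 27.0 kcal/mol for the barrier in electronic energy above the reactant at its lowest located minimum at ωB97M-V/def2-TZVP//B3LYP-D3(BJ)/def2-SVP in the gas phase turned out 12.1 kcal/mol too low.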